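`COC(=O)[C:2]#[N+:5][O-:3].CC(=O)[N:1]=[C:8]=O`

Notes to self: start with what sits where. On the first partner, C2 carries the methyl ester group through its carbonyl carbon and is triply bonded to N5. N5 bears the formal plus charge and is bonded to O3, which bears the formal minus charge. So the chain C2, N5, O3 has a carbon at one end and an oxygen at the other, with the ester group right next to the carbon end. On the second partner, N1 carries the acetyl group and is double-bonded to C8, and C8 has a second double bond, to its own oxygen. So N1 and C8 are neighbours, with the acetyl group on the nitrogen and that oxygen on the carbon.

The step as drawn: `COC(=O)[C:2]#[N+:5][O-:3].CC(=O)[N:1]=[C:8]=O>>COC(=O)[c:2]1[n:5][o:3][c:8](=O)[n:1]1C(C)=O`.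

The step drawn here, read from left to right, is a 1,3-dipolar cycloaddition of a nitrile oxide to an isocyanate.

Reading across the arrow, C2-N1 is a new bond and O3-C8 is a new bond. The drawn product has a five-membered ring, and going round it the atoms run C2, N5, O3, C8, N1 and back to C2. The ester group stays on C2, the acetyl group stays on N1, and the oxygen on C8 stands outside the ring. The two groups now sit on neighbouring ring atoms. N1-C8 drops to a single bond, and C2-N5 drops from a triple to a double bond. Every atom of both partners is still there in the drawn product, and nothing leaves.

Conventions for the numbers: unless something else is named, an energy here is an electronic energy at B3LYP-D3(BJ)/def2-SVP in the gas phase and a barrier is counted from the complex of the two partners. For the bonds, charges are IAO charges and bond orders are Wiberg bond orders in the IAO basis. The path runs in one stage.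

Where does the transition state lie? The transition state lies at 32% of the stretch of the path in which the bonds change. The atoms to watch there are C2 with N1 and O3 with C8: the point at 32% of the stretch of the path in which the bonds change has an electronic energy at B3LYP-D3(BJ)/def2-SVP in the gas phase of 27.4 kcal/mol above the complex of the two partners, with 2.05 Å for C2-N1 (bond order 0.32), 2.19 Å for O3-C8 (0.21).

How high is the barrier? This step has a barrier that comes to 27.4 kcal/mol in electronic energy above the complex of the two partners at B3LYP-D3(BJ)/def2-SVP in the gas phase. Right beside it stands a barrier that comes to 28.5 kcal/mol in electronic energy above the complex of the two partners at ωB97M-V/def2-TZVP//B3LYP-D3(BJ)/def2-SVP in the gas phase.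

How far have the bond changes come at the transition state? Judged by how far the bond changes have come at the transition state, 25% on average (under 40% early, over 60% late), the transition state is early; the per cent of the stretch says where it lies on the way, which is another measure.

In the drawn ring, N5 stands between C2 and O3, and C2-N5 and N5-O3 meet at it.

Back to C2-N1 and O3-C8: the point at 97% of the stretch of the path in which the bonds change has an electronic energy at B3LYP-D3(BJ)/def2-SVP in the gas phase of 25.9 kcal/mol below the complex of the two partners, with 1.43 Å for C2-N1 (bond order 1.09), 1.47 Å for O3-C8 (0.91).

From the point at 97% of that stretch the energy has 13.9 kcal/mol yet to fall to the minimum at the product end of the path. This step has a reaction energy that comes to -39.8 kcal/mol in electronic energy between the minima at the two ends of the path at B3LYP-D3(BJ)/def2-SVP in the gas phase. With the geometries unchanged, a better level, ωB97M-V/def2-TZVP, gives this step a reaction energy of -49.1 kcal/mol.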